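Note to self, one step to keep for calibration: `Clc1ccc([C:3]#[N+:7][S-:1])cc1.c1coc([CH:9]=[CH2:2])n1>>Clc1ccc([C:3]2=[N:7][S:1][C@@H:9](c3ncco3)[CH2:2]2)cc1`.

The forecaster thought at once of a high-energy, weakly bound dipole meeting a conjugated alkene. The step drawn here, read from left to right, is a 1,3-dipolar cycloaddition of a nitrile sulfide to an alkene. Partner A is `[S-:1][N+:7]#[C:3]c1ccc(Cl)cc1`, which bears S1, C3 and N7, and partner B is `[CH2:2]=[CH:9]c1ncco1`, which bears C2 and C9.

Reading the drawing atom by atom helps here. In partner A the chlorophenyl ring is bonded to C3, C3 is bonded to N7, and N7 is bonded to S1, with the formal plus on N7 and the formal minus on S1. In partner B, C9 carries the oxazole at the ring carbon between oxygen and nitrogen, and C2 is the methylene end of the double bond. Two bonds form, C3-C2 and S1-C9. C2-C9 drops to a single bond, and C3-N7 drops to a double bond. The product holds a new five-membered ring with sulfur and nitrogen as neighbours. The oxazole ends up on the ring carbon bonded to sulfur.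

Now the reasoning from structures alone. The forecaster reasoned that a dipole of this kind should react readily, given its small frontier gap. The conjugating oxazole was thought to lower the acceptor level of the alkene. The chloro-aryl group on C3 should make the dipole a slightly better acceptor. Both effects should shave the barrier further. The forecaster judged the para chlorine and the oxazole too remote from the forming bonds to add any cost, but was mistaken in calling the oxazole remote, since it is bonded directly to C9. The forecaster concluded with a single figure for the barrier in electronic energy above the separated molecules.

The look of the transition state came from the energy of the whole step. The forecaster reasoned that turning a reactive dipole into a ring should release a great deal of energy. It concluded that the transition state would therefore be early, with both new bonds still long. The forecaster argued that C3 would be the better acceptor and C2 the better donor, so C3-C2 should be the tighter contact. S1-C9 was expected to stay the longer one, because of the large radius of sulfur and the crowded, substituted C9.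

That is everything from the drawing, so on to the calculation. What follows is electronic energy at ωB97M-V/def2-TZVP on geometries from B3LYP-D3(BJ)/def2-SVP in the gas phase wherever nothing else is named, with each barrier counted from the separated molecules.

Start with the height of the climb. In the calculation, the barrier in electronic energy above the separated molecules in the gas phase, always with the saddle point and the minima on both sides as optimised at B3LYP-D3(BJ)/def2-SVP, comes to 11.0 kcal/mol at B3LYP/6-31G(d), 5.9 kcal/mol at ωB97X-D/def2-SVP and 6.8 kcal/mol at ωB97M-V/def2-TZVP. The blind forecast of 11.0 kcal/mol for the barrier in electronic energy above the separated molecules at ωB97M-V/def2-TZVP//B3LYP-D3(BJ)/def2-SVP in the gas phase was 4.2 kcal/mol too high.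

The step as a whole comes with a -51.1 kcal/mol reaction energy in electronic energy between the separate, relaxed molecules of the two sides at ωB97M-V/def2-TZVP//B3LYP-D3(BJ)/def2-SVP in the gas phase. Along the path the bonds change in one stage.

Reshaping the molecules for the saddle point has a price, and the electronic distortion energy of partner A at B3LYP-D3(BJ)/def2-SVP in the gas phase, 12.2 kcal/mol, is larger than that of partner B, 3.8 kcal/mol. Set against that price stands an electronic interaction energy of -14.1 kcal/mol between the two distorted partners at the transition state at B3LYP-D3(BJ)/def2-SVP in the gas phase.

Now the geometry of the two new contacts, one at a time, carbon end to begin with. The optimised saddle point has C3-C2 at 2.23 Å at the transition state, against C3-C2 at 1.52 Å at the product end of the path. The blind forecast of 2.25 Å for C3-C2 at the transition state was 0.02 Å too long, which counts as a hit.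

The sulfur end is the second contact to look at. Here the structure shows S1-C9 at 2.88 Å, against S1-C9 at 1.88 Å at the product end of the path. The blind forecast of 2.60 Å for S1-C9 at the transition state was 0.28 Å too short.

Next come the electrons, and a word on the definitions goes first: charges are IAO charges and bond orders are Wiberg bond orders in the IAO basis, at B3LYP-D3(BJ)/def2-SVP. Sulfur carries -0.10 e on S1 at the reactant end of the path and then 0.04 e on S1 at the transition state. The carbon next to it in the new ring carries -0.15 e on C9 at the reactant end of the path and then -0.15 e on C9 at the transition state. The methylene end carries -0.26 e on C2 at the reactant end of the path and then -0.29 e on C2 at the transition state. The dipole carbon carries 0.12 e on C3 at the reactant end of the path and then 0.11 e on C3 at the transition state.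

The bond orders at the saddle point are the last thing to write down. For the new bonds the structure has a C3-C2 bond order of 0.29 and an S1-C9 bond order of 0.19. On the side of the old multiple bonds it has a C3-N7 bond order of 2.11 and a C2-C9 bond order of 1.61. For the carbon end, C3-C2 has covered 29% of the way to its product bond order. For the sulfur end, S1-C9 has covered 20% of the way to its product bond order. The two forming bonds have made 24% of their change in bond order on average. The blind forecast that the transition state would be early holds: the transition state is early.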